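`[CoH:4]<-1(<-[CH:1]([C@]2(CC[C@]3([C@H](C)CC[C@@]3(C)[C@@H]2C)C)O)=[CH2:5]1)(<-[C-:3]#[O+])(<-[P:6](c1ccccc1)(C)C)<-[C-]#[O+]`

Next to cobalt Co4 sit the hydride H4 and the alkene C1-C5, whose carbon C1 bears the tertiary carbinol carbon of a fused polycyclic skeleton. The step is `[CoH:4]<-1(<-[CH:1]([C@]2(CC[C@]3([C@H](C)CC[C@@]3(C)[C@@H]2C)C)O)=[CH2:5]1)(<-[C-:3]#[O+])(<-[P:6](c1ccccc1)(C)C)<-[C-]#[O+]>>[Co:4](<-[C-]#[O+])([C@@H:1]([CH3:5])[C@@]1(O)CC[C@]2(C)[C@](CC[C@H]2C)(C)[C@@H]1C)(<-[P:6](C)(C)c1ccccc1)<-[C-:3]#[O+]`. The change drawn is an insertion of an alkene into a cobalt-hydrogen bond that gives the branched alkyl. In the starting complex Co4 bears dimethylphenylphosphine and two carbon monoxide ligands. Arrows in the drawing mark atoms through which ligands lend electrons to the metal, and arrows from neighbouring carbons stand for one side-on hold. The alkene starts lined up with the bond from Co4 to H4. A neural network potential named OrbMol v2 supplied both geometries and energies; OrbMol v2 aims to copy ωB97M-V/def2-TZVPD, and a small network trained at that level on like steps corrected energies and geometries alike. C5-H4 forms, and Co4-H4 and Co4-C5 pass into an agostic contact. Though it is not drawn, at the end H4 and C5 are still held by Co4, an agostic contact. On Co4, P6 starts beside H4, and at the end it still stands beside H4. The alkyl formed holds C1 on cobalt, with the new methyl group and the tertiary carbinol carbon both attached to C1. All three points were calculated as singlets.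

The forecaster saw the drawing, the kind of step, the method and a note on the starting form, and no number. The forecaster reasoned that the starting hydride was saturated and needed little reorganisation before H4 moved to C5. It judged that the carbonyls kept the metal electron-poor while the phosphine made H4 more hydridic, and that both features favoured a low barrier. It expected the main penalty from the tertiary carbinol group, pressed against the phosphine and carbonyls as C1 became a firm alkyl carbon. It reasoned that the new methyl group would give back a contact through C5-H4 to the unsaturated metal, softening the loss of the alkene's hold. It expected a modest barrier and a step slightly downhill, with the gain from the new carbon-hydrogen bond largely cancelled by unsaturation and strain. It placed the saddle point early to central, with H4 still firmly on the metal and C5-H4 still long.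

Counting starts at the first minimum, with gas-phase electronic energy. The path passes a saddle point 1.9 kcal/mol above the start. The path began from a single initial conformer. For the barrier the guess was 8.0 kcal/mol, 6.1 kcal/mol too high. Counted from the start, the final form is 7.5 kcal/mol lower. The final form faces a return barrier of 9.4 kcal/mol. On the end minus the start the forecaster offered -2.0 kcal/mol, which is 5.5 kcal/mol too high. One barrier of the step, forward or back, is near the error of the method. Electronic energies hold no zero-point energy, and a hydrogen moves in this step.

The geometry of the moving hydrogen comes next. At the saddle point C5-H4 is 1.67 Å, after the step 1.17 Å. For C5-H4 in the transition structure the guess came to 1.75 Å, 0.08 Å too long. Co4-H4 goes from 1.47 Å through 1.49 Å at the transition state to 1.73 Å. The forecast of 1.55 Å for Co4-H4 at the transition state turned out 0.06 Å too long. Co4-C5 is 2.13 Å at the saddle, against 2.22 Å before the step and 2.19 Å after the step. Co4-C1 is 2.10 Å in the transition state and 1.97 Å after the step. C1-C5 moves from 1.36 Å before the step to 1.40 Å at the saddle point and to 1.50 Å after the step. The angle C1-Co4-H4 is 90° at the transition state, and the angle Co4-H4-C5 measures 85° at the saddle. On the carbonyl side, before the step Co4-C3 is 1.74 Å, at the transition state 1.76 Å, after the step 1.78 Å. Forms with the ligands rearranged were not computed. No other reactive group of the molecule was tested. Which carbon ends on cobalt was set by the drawing and not found by the calculation.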